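What can be read off the drawing before any number is asked for? The reactant `[H]/[N:3]=[CH:6]\[C:9](=O)[C:5](C)(C)[CH3:2]` carries an imine nitrogen N3 bound to the carbon C6, which is bound to the carbonyl carbon C9. On the other side of C9 stands the quaternary carbon C5, which bears three methyl groups; one of them is C2, with the hydrogen H2. Counting H2, C2, C5, C9, C6 and N3 gives six atoms, and these make up the ring of the transition state. The products are `[CH2:2]=[C:5](C)C` and `[NH2:3][CH:6]=[C:9]=O`. To get there, N3-H2 forms, C2-H2 breaks and C5-C9 breaks. C5-C2 rises to a double bond, C9-C6 rises to a double bond, and C6-N3 drops to a single bond.

What would one expect from this alone? The forecaster reasoned that the electron pairs would circulate round the six atoms through one transition state, so the path should run in a single stage. The forecaster judged the reactant to be a stable, conjugated molecule and expected the products to lie above it in energy. The forecaster concluded that the transition state should therefore be late. On the sequence, the forecaster argued that the hydrogen could move with slight nuclear reorganisation, whereas the cleavage of the skeleton should need all the heavy atoms to stretch. C2-H2 was thus expected to change before C5-C9. The forecaster expected a thermally demanding fragmentation and named a barrier accordingly.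

Before any of this can be checked, two conventions have to be known. On the energies: barriers are counted from the minimum at the reactant end of the path; unless something else is named they are given in electronic energy, in the gas phase, at B3LYP-D3(BJ)/def2-SVP. On the bonding measures: the charges are IAO charges and the bond orders are of Wiberg's kind, in the IAO basis.

Now along the path. Where do the hydrogen and the carbon skeleton stand around the middle of the stretch? The calculation gives that at 49% of the stretch of the path in which the bonds change the electronic energy at B3LYP-D3(BJ)/def2-SVP in the gas phase is 47.8 kcal/mol above the minimum at the reactant end of the path, with N3-H2 at 1.61 Å (bond order 0.15), C2-H2 at 1.13 Å (0.79), C5-C9 at 2.17 Å (0.50).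

The next thing to know is where the top lies. According to the calculation, the transition state comes at 65% of the stretch of the path in which the bonds change. On the position of the transition state: the blind forecast that the transition state would be late does not hold: judged by how far the bond changes have come, the transition state is central.

How high is the top? The calculation gives a barrier of 55.9 kcal/mol in electronic energy above the minimum at the reactant end of the path at B3LYP-D3(BJ)/def2-SVP in the gas phase. On the same geometries a second method gives a barrier of 65.2 kcal/mol in electronic energy above the minimum at the reactant end of the path at ωB97M-V/def2-TZVP//B3LYP-D3(BJ)/def2-SVP in the gas phase. On the height: the blind forecast of 52.0 kcal/mol for the barrier in electronic energy above the minimum at the reactant end of the path at B3LYP-D3(BJ)/def2-SVP in the gas phase came out 3.9 kcal/mol too low.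

Which bond moves when? For the hydrogen's old bond, C2-H2 reaches half of its change at 64% of the stretch of the path in which the bonds change. For the skeleton, C5-C9 reaches half of its change at 52% of that stretch. On the sequence: the blind forecast that C2-H2 would change before C5-C9 along the path has the numbers leaning against it: they put C5-C9 ahead, though not by enough on every measure for a firm call.

What remains to look at is the product end, where the two fragments and the new bond to nitrogen can be inspected. There the calculation gives that at 99% of the stretch of the path in which the bonds change the electronic energy at B3LYP-D3(BJ)/def2-SVP in the gas phase is 40.1 kcal/mol above the minimum at the reactant end of the path, with N3-H2 at 1.03 Å (bond order 0.84), C2-H2 at 1.91 Å (0.06), C5-C9 at 2.56 Å (0.06).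

Is there any pause or intermediate between the two ends? On the shape of the path: the blind forecast that the path would run in one stage holds: the path runs in one stage.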